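Start with the bonds you have to make and break in `[CH:7]#[N+:2][CH2-:6].FC(F)(F)C[C:3]#[CH:8]>>FC(F)(F)C[C:3]1=[CH:8][CH2:6][N:2]=[CH:7]1`. As drawn, from left to right, this step is a 1,3-dipolar cycloaddition of a nitrile ylide to an alkyne. Which bonds are new on the right? C7-C3 forms and C6-C8 forms. Which are gone? No bond breaks outright: C3-C8, a triple bond in the alkyne, is a double bond in the product, and the carbon-nitrogen triple bond of the ylide is a double bond there as well. What do you have on the left? The ylide is a chain of three heavy atoms: C7, carrying one hydrogen, is triple-bonded to N2, which bears the formal positive charge, and N2 is singly bonded to C6, a methylene end with the formal negative charge. Its partner is a terminal alkyne: C8 carries one hydrogen, and C3 carries a methylene group linked to a trifluoromethyl group. And on the right? You have one neutral molecule, a five-membered ring of four carbons and one nitrogen, with that side chain on C3. In the new bond C7-C3, the ylide carbon with one hydrogen is joined to the alkyne carbon with the side chain. In the new bond C6-C8, the methylene end is joined to the alkyne carbon with one hydrogen. Each reaction energy is taken between the separate, relaxed molecules of the two sides; all energies are electronic energies in the gas phase; one set of geometries, optimised at B3LYP-D3(BJ)/def2-SVP, serves both levels. For this step the calculation gives a reaction energy of -94.1 kcal/mol at B3LYP-D3(BJ)/def2-SVP and of -96.6 kcal/mol at ωB97M-V/def2-TZVP, a shift of -2.5 kcal/mol. Over 296 counted steps of this class, the median shift is -2.9 kcal/mol and eight of ten fall between -4.5 kcal/mol and -2.2 kcal/mol; among those counted, this step lies inside that span. For a further step in this class, the reaction energy at ωB97M-V/def2-TZVP is estimated as the one at B3LYP-D3(BJ)/def2-SVP less 2.9 kcal/mol, with a margin of 1.6 kcal/mol (how far that span reaches from its median); that margin is on the change of level alone. Worked on this step, -94.1 kcal/mol less 2.9 kcal/mol makes -97.0 kcal/mol; the value computed at ωB97M-V/def2-TZVP is -96.6 kcal/mol; the difference, 0.4 kcal/mol, is inside the margin.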